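`COC(=O)[c:7]1[n:4][n:2][n:5](-c2ccc([N+](=O)[O-])cc2)[n:8]1`

A methyl ester sits on C7 and a nitrophenyl ring sits on N5 of the tetrazole `COC(=O)[c:7]1[n:4][n:2][n:5](-c2ccc([N+](=O)[O-])cc2)[n:8]1`. This ring holds five atoms, one carbon and four nitrogens. C7 is the ring's one carbon, and its neighbours in the ring are N4 and N8. The ester is joined to C7 through its carbonyl carbon, with the methyl group on the other oxygen. N5 stands between N2 and N8, and these two neighbours carry no group of their own; neither does N4, which is bonded to N2. On the phenyl ring, the nitro group stands para to the carbon bonded to N5. In the reaction two ring bonds break, C7-N4 and N5-N2, and the ring opens. N2 and N4 leave the molecule as dinitrogen, `[N:4]#[N:2]`, with N2-N4 drawn as a triple bond. What remains is the open chain `COC(=O)[C:7]#[N+:8][N-:5]c1ccc([N+](=O)[O-])cc1`, in which C7-N8 is drawn as a triple bond, N8 bears a formal plus charge and N5 bears a formal minus charge.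

Of this reaction's class 49 reactions are computed by us and summarised on a card (the numbers of one class's reactions, counted together); each is, as drawn, a loss of dinitrogen from a 2-substituted tetrazole to a nitrile imine; without exception they start from a 2,5-disubstituted tetrazole; each holds 18 to 23 non-hydrogen atoms in all. The setting: electronic energy, ωB97M-V/def2-TZVP//B3LYP-D3(BJ)/def2-SVP, the gas phase; a barrier is measured from the minimum at the reactant end of the path. The card's barriers have a median of 46.6 kcal/mol; eight of ten lie between 44.8 kcal/mol and 52.0 kcal/mol. The card's test on itself: each member is left out in turn and given the median of the others; the mean absolute error is 1.6 kcal/mol, and 76% of the estimates lie within two kcal/mol. Left out in its turn, this reaction is given 46.6 kcal/mol. The calculation on this reaction itself puts the barrier at 42.2 kcal/mol. Among the card's barriers this one lies under the lower end of the span that holds eight of ten. The estimate is 4.4 kcal/mol too high; this miss is larger than the card's mean error, 1.6 kcal/mol. At the saddle point, the card has C7-N4 between 1.77 Å and 1.83 Å in eight of ten reactions and estimates 1.78 Å; calculated: 1.78 Å; the card has N5-N2 between 2.16 Å and 2.34 Å in eight of ten reactions and estimates 2.20 Å; calculated: 2.37 Å.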